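`Fc1c(F)c(F)c([C@@H:9]2[CH:4]=[CH:6][CH2:1]2)c(F)c1F>>Fc1c(F)c(F)c(/[CH:9]=[CH:4]/[CH:6]=[CH2:1])c(F)c1F`

`NC(=O)[C@@H:9]1[CH:4]=[CH:6][CH2:1]1>>NC(=O)/[CH:9]=[CH:4]/[CH:6]=[CH2:1]`

One class holds both reactions shown: taken from left to right as drawn, either one is an electrocyclic ring opening of a cyclobutene.

One change separates the two reactions: C9 bears a pentafluorophenyl ring in the pentafluorophenyl member and a carbamoyl group in the carbamoyl member. The rest of the drawing is common to both, so one pass through the atoms covers the pair.

Left-hand side, in each member: a four-membered carbocycle with one substituent. Going round it, C9 is bonded to C4, C4 to C6, C6 to C1, and C1 back to C9. C4-C6 is the ring's double bond, C1 is a methylene carbon, and C9 is a stereocentre carrying one hydrogen and the group.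

Right-hand side, in each member: an open-chain diene, with the carbons in the order C9, C4, C6, C1. C1 is now a methylene end, and the group and C6 are drawn trans across C9-C4. C9 is no stereocentre on this side.

Bond changes between the two sides: C9-C1 breaks, and that opens the ring. C9-C4 rises to a double bond. C6-C1 rises to a double bond. C4-C6 drops to a single bond. No two atoms that are unbonded on the left are bonded on the right.

The varied group sits directly on C9 on both sides, on an atom whose bonds change. On the left, C9 is one end of the breaking bond; on the right, it is one end of a new double bond. The atom joined to C9 is a ring carbon in the pentafluorophenyl member and the carbonyl carbon in the carbamoyl member.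

Structures are not part of the comparison: reactants and products are those of B3LYP-D3(BJ)/def2-SVP, and so are the harmonic frequencies; lower means more negative or less positive, and a lower member is named only where the two differ by more than 1.0 kcal/mol; for both members the reaction energy is taken between the reactant and the product, each at its lowest located minimum, right-hand side less left-hand side; neither the level nor the medium changes: each number is a reaction energy at B3LYP-D3(BJ)/def2-SVP in the gas phase; the conditions behind a free energy are an ideal gas at 1 atm for each molecule, and 298.15 K.

The pentafluorophenyl member's reaction energy in electronic energy amounts to -17.0 kcal/mol, the carbamoyl member's to -15.3 kcal/mol; the difference comes to 1.7 kcal/mol, and the lower value belongs to the pentafluorophenyl member.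

In free energy, -18.4 kcal/mol is computed as the reaction energy of the pentafluorophenyl member, -16.8 kcal/mol as that of the carbamoyl member; the two differ by 1.6 kcal/mol, with the pentafluorophenyl member the lower.

Run the carbamoyl member's reaction forwards and the pentafluorophenyl member's backwards, on paper: the energy of that exchange is the carbamoyl member's reaction energy less the pentafluorophenyl member's.

The shifts from electronic energy to free energy are -1.4 kcal/mol (the pentafluorophenyl member) and -1.5 kcal/mol (the carbamoyl member); with its sign, the difference is +1.7 kcal/mol before and +1.6 kcal/mol after the change, 0.1 kcal/mol apart.

For 177 pairs from 120 reactions of the class, a reaction energy shifts by 1.2 kcal/mol in the median, a difference by 0.4 kcal/mol (sizes only); eight in ten differences change by 0.7 kcal/mol at most; for the 114 pairs that can be ranked in electronic energy, the ranking in free energy is the same in 108, reversed in none and too close to call in 6; that count includes this pair.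

On a further pair from this class, the difference in electronic energy serves as the estimate in free energy, to within 0.7 kcal/mol eight times out of ten; of the 114 ranked pairs the ranking survives in 108; for a single reaction energy the median shift is 1.2 kcal/mol, two times the difference's 0.4 kcal/mol or more; what is measured is the change of the kind of energy, not the error of the harmonic treatment.

The rule, applied to this pair, misses by 0.1 kcal/mol, within the 0.7 kcal/mol allowed; and the pentafluorophenyl member keeps the lower reaction energy from electronic energy to free energy.

How often such an estimate holds was counted on some computed cases of the class; for further cases it may hold less often.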